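A: The forecaster thought of one molecule as a shuttle for the other.

B: Show me the two, as drawn.

A: `o1c2cccc(c2c(c1[C@]([O-:4])(OCC(F)(F)F)[NH2+:7]CCC)C)OC.[nH:8]1[c:10](cccc1)=[O:5]>>[OH:4][C@@](c1oc2cccc(OC)c2c1C)(OCC(F)(F)F)[NH:7]CCC.[OH:5][c:10]1[n:8]cccc1`

B: What class of step is that?

A: In kind, the step is a proton relay via 2-pyridone which converts a zwitterionic tetrahedral adduct into the neutral one.

B: Let me read the structures. In the substrate one carbon carries N7 with its propyl group, O4, a trifluoroethoxy group and a benzofuran ring with methyl and methoxy groups. N7 bears a positive charge and O4 a negative one. The pyridone is a six-membered ring. In it N8 bears H8, and C10 bears O5.

A: Two bonds form, O4-H8 and H7-O5. Two break, N7-H7 and N8-H8. In the products N7 is neutral and O4 bears the former H8, while the ring bears the former H7 on O5.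

B: What did the forecaster make of the charges?

A: The forecaster reasoned that charge separation across a single carbon would be very costly, so the step should run strongly downhill.

B: And the barrier?

A: It reasoned that the step should need little beyond proton motion over short distances. The forecaster expected the large driving force to hold the barrier down.

B: What should that mean for H7?

A: The forecaster reasoned that so exothermic a step should have a transition state early with respect to H7. It expected N7-H7 to be stretched only moderately past its normal length. It reasoned that negative charge developing on O5 should pull the proton toward it. H7-O5 was thought to be long for a covalent bond, though short for a mere contact between the two atoms.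

B: Now the calculation. What stands behind its energies?

A: For the energies, barriers count from the path's first minimum, in gas-phase electronic energy, if nothing else is said; at the reactant end the molecules lie together as one complex. Both geometries and energies are those of OrbMol v2 (a neural network potential).

B: How high does the barrier lie?

A: The calculation yields a 5.9 kcal/mol barrier. The blind forecast of 2.0 kcal/mol for the barrier proved 3.9 kcal/mol too low. The path began from one starting conformer.

B: And the energy of the reaction?

A: The computed energies give a reaction energy that comes to -2.1 kcal/mol from start to end of the path, the products lying together as one complex. At this level, and from complex to complex, the step is less downhill than the forecaster expected.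

B: Let us go to the geometry. What about H8?

A: The optimised structures have N8-H8 measuring 1.05 Å at the start of the path and N8-H8 measuring 1.19 Å in the transition state. On the oxygen side of H8 they have O4-H8 measuring 1.30 Å at the saddle point and O4-H8 measuring 1.00 Å at the end of the path.

B: How far have those two bonds changed?

A: The bond orders are Wiberg values, taken from GFN2-xTB. Around H8 the calculation yields an N8-H8 bond order of 0.54 at the saddle point and an O4-H8 bond order of 0.34. In the ring it shows an O5-C10 bond order of 1.31.

B: That leaves H7. What are its bond orders?

A: Here the computed values are an N7-H7 bond order of 0.39 and an H7-O5 bond order of 0.47.

B: And the length on the nitrogen side?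

A: The geometries show N7-H7 of length 1.05 Å at the path's reactant end and N7-H7 measuring 1.32 Å at the saddle. The forecast of 1.15 Å for N7-H7 proved 0.17 Å too short.

B: And on the side of O5?

A: The optimised geometries contain H7-O5 measuring 1.00 Å at the path's product end and H7-O5 measuring 1.18 Å at the transition state. The guess of 1.40 Å for H7-O5 turned out 0.22 Å too long. The potential was built to copy ωB97M-V with def2-TZVPD. To agree with DFT on similar steps, the energy of the saddle point was lowered by three tenths of a kcal/mol.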